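`CC[C@@:1]1(C2CCCC2)[CH2:8][C:5](=O)[O:4]1>>CC[C:1](C1CCCC1)=[CH2:8].O=[C:5]=[O:4]`

`CC[C@:1]1(C(F)(F)F)[CH2:8][C:5](=O)[O:4]1>>CC[C:1](C(F)(F)F)=[CH2:8].O=[C:5]=[O:4]`

The two reactions shown share their class: either one, taken from left to right as drawn, is a loss of carbon dioxide from a beta-lactone ([2+2] cycloreversion to an alkene).

The one change between the two structures is the group on C1: a cyclopentyl ring in the cyclopentyl member, a trifluoromethyl group in the trifluoromethyl member. On the left-hand side of each reaction stands one molecule, a beta-lactone with a four-membered ring. The ring atoms are C1, C8, C5 and O4, and C5 also carries a carbonyl oxygen outside the ring. On the right-hand side stand two molecules: an alkene, which holds C1 and C8, with C8 as its methylene end, and carbon dioxide, which holds C5 and O4. The bond changes are the same in both members. C8-C5 breaks and C1-O4 breaks, so the ring is gone. C8-C1 rises to a double bond, and O4-C5 rises to a double bond. The varied group is attached, on each side, to an atom whose bonds change: on the left-hand side C1 is a ring carbon bonded to O4, on the right-hand side an alkene carbon.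

What is compared throughout is the electronic reaction energy in the gas phase; the structures of reactants and products were optimised once, at B3LYP-D3(BJ)/def2-SVP, and both levels use them; both reaction energies are defined alike: the difference between the separate, relaxed molecules of the two sides, with the left-hand side subtracted; lower means further towards the negative; at 1.0 kcal/mol or less apart, two reaction energies are too close to call.

Taken at B3LYP-D3(BJ)/def2-SVP, the reaction energy is -4.5 kcal/mol in the cyclopentyl member's case and -8.7 kcal/mol in the trifluoromethyl member's, so that the trifluoromethyl member lies 4.2 kcal/mol lower.

The cyclopentyl member has a reaction energy of -10.5 kcal/mol at B3LYP-D3(BJ)/def2-TZVP, the trifluoromethyl member one of -15.3 kcal/mol: a difference of 4.8 kcal/mol, and the trifluoromethyl member lies lower.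

The difference, the trifluoromethyl member's reaction energy less the cyclopentyl member's, is itself a reaction energy: that of a formal exchange, the trifluoromethyl member's reaction run forwards and the cyclopentyl member's run backwards.

From B3LYP-D3(BJ)/def2-SVP to B3LYP-D3(BJ)/def2-TZVP, -6.0 kcal/mol is the shift of the cyclopentyl member's reaction energy and -6.6 kcal/mol that of the trifluoromethyl member's: the difference goes from -4.2 kcal/mol to -4.8 kcal/mol, a change of 0.6 kcal/mol.

Within the class (196 counted pairs from 106 reactions), a pair's difference changes by a median of 0.3 kcal/mol, against 5.7 kcal/mol for a reaction energy alone, both as sizes; in eight pairs out of ten the change is 0.6 kcal/mol or less; 140 pairs can be ranked at B3LYP-D3(BJ)/def2-SVP, and at B3LYP-D3(BJ)/def2-TZVP the ranking is unchanged in 133, reversed in none and lost, as too close, in 7; the pairs counted for the class include this pair.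

Given a further pair from this class, the difference at B3LYP-D3(BJ)/def2-TZVP can be put equal to the one at B3LYP-D3(BJ)/def2-SVP, a rule that is off by 0.6 kcal/mol or less eight times out of ten; in 133 of the 140 ranked pairs the lower member stays the same; single reaction energies are shifted at least twice as much, 5.7 kcal/mol against 0.3 kcal/mol in the median; agreement between the two settings is counted; the accuracy of either level is a separate matter.

This pair's own difference changes by 0.6 kcal/mol between the two settings, within the rule's 0.6 kcal/mol; at B3LYP-D3(BJ)/def2-SVP as at B3LYP-D3(BJ)/def2-TZVP, the lower reaction energy belongs to the trifluoromethyl member.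

How often such an estimate holds was counted on some computed cases of the class; for further cases it may hold less often.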